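`COC(OC)[CH2:6][CH2:2][N+:5](C)(C)[O-:1]`

Both reactions share one reacting core. A formally positive nitrogen, N5, carries two methyl groups, the formally negative oxygen O1 and the carbon C2; C2 is bonded to C6, and C6 holds the hydrogen H6. In the same step H6-O1 forms, H6-C6 and C2-N5 break, and C6-C2 rises to a double bond. An alkene and `CN(C)O` leave as separate molecules.

The one change is the group on C6. The dimethoxymethyl member is `COC(OC)[CH2:6][CH2:2][N+:5](C)(C)[O-:1]>>COC(OC)[CH:6]=[CH2:2].C[N:5](C)[OH:1]`, and the isobutyl member is `CC(C)C[CH2:6][CH2:2][N+:5](C)(C)[O-:1]>>CC(C)C[CH:6]=[CH2:2].C[N:5](C)[OH:1]`. The varied group therefore stands directly on a reacting atom: C6 gives up H6 and acquires the double bond to C2. Two bonds at the other reacting centres, H6-O1 and C2-N5, lie one atom or more away from that group.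

Does a change at this position reach the barrier? Does it alter the bond at C6 itself, or a bond further off? And where does each step end?

Energies are given in electronic energy at ωB97M-V/def2-TZVP//B3LYP-D3(BJ)/def2-SVP in the gas phase, unless something else is named, and a barrier is counted from the reactant at its lowest located minimum. In the calculation, going from the isobutyl member to the dimethoxymethyl member lowers the barrier in electronic energy above the reactant at its lowest located minimum at ωB97M-V/def2-TZVP//B3LYP-D3(BJ)/def2-SVP in the gas phase by 2.3 kcal/mol, from 28.8 kcal/mol to 26.5 kcal/mol.

Now the two transition states. Bond orders are Wiberg bond orders in the IAO basis, at B3LYP-D3(BJ)/def2-SVP. The bond at the carbon bearing the group is H6-C6, and its partner in moving the hydrogen is H6-O1. How far have these two come? The two members are about the same in the mean share of their change in bond order that the three forming and breaking bonds have made, the share of its change in bond order that H6-O1 has made, the share of its change in bond order that H6-C6 has made and the synchronicity, all at the transition state.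

The bond that remains is C2-N5, on the neighbour of C6. Here the calculation sets the members apart: the share of its change in bond order that C2-N5 has made at the transition state of the dimethoxymethyl member, 49%, is smaller than that at the transition state of the isobutyl member, 55%.

How do the bonds stand against one another within each member? In the isobutyl member, H6-C6 and H6-O1 are about equally far along at the transition state of the isobutyl member, and at the transition state of the isobutyl member, C2-N5 and H6-C6 are about equally far along. For the dimethoxymethyl member, the computed structure gives this result: at the transition state of the dimethoxymethyl member, H6-O1, H6-C6 and C2-N5 are about equally far along. As for position along the path, the transition state is central in both members.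

The separated products come next, where the reaction energy in electronic energy between the separate, relaxed molecules of the two sides at ωB97M-V/def2-TZVP//B3LYP-D3(BJ)/def2-SVP in the gas phase for the dimethoxymethyl member, 10.1 kcal/mol, is higher than that for the isobutyl member, 6.4 kcal/mol.

Returning to the barrier, the barrier in electronic energy above the reactant at its lowest located minimum at B3LYP-D3(BJ)/def2-SVP in the gas phase for the isobutyl member, 18.9 kcal/mol, and that for the dimethoxymethyl member, 18.9 kcal/mol, are about the same.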